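`C[C:1](N)([NH2:6])[NH:8]/[CH:7]=N/N`

Four atoms carry the whole change, and at the saddle point they close into a ring: C1, N6, C7 and N8. The step is `C[C:1](N)([NH2:6])[NH:8]/[CH:7]=N/N>>[H]/[N:8]=[C:1](\C)N.N/N=[CH:7]/[NH2:6]`.

What is joined to what at the start? In `C[C:1](N)([NH2:6])[NH:8]/[CH:7]=N/N` the carbon C1 bears a methyl group, two amino groups, one of them N6, and the nitrogen N8. That nitrogen links C1 to C7, the carbon of the hydrazone end.

Which bonds must change? N6-C7 forms. N8-C7 breaks, and C1-N6 breaks as well. C1-N8 rises to a double bond. The amino nitrogen N6 is handed over to C7, while N8 stays with C1.

What comes out? Two molecules: `[H]/[N:8]=[C:1](\C)N`, which keeps C1 and N8, and `[NH2:6]/[CH:7]=N/N`, which holds C7 and N6.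

Where do the geometries come from? The saddle point and the minima on both sides of it were optimised at B3LYP-D3(BJ)/def2-SVP in the gas phase. Every other level named below is a single point on those geometries. As for the convention, what follows is electronic energy at B3LYP-D3(BJ)/def2-SVP in the gas phase wherever nothing else is named, with each barrier counted from the minimum at the reactant end of the path.

How does the barrier of this one saddle point differ between these levels, and how does the reaction energy? The shifts come before the values.

What does leaving out the correction term in the name do? In the calculation, going from B3LYP-D3(BJ)/def2-SVP to B3LYP/def2-SVP//B3LYP-D3(BJ)/def2-SVP, in electronic energy in the gas phase, moves the barrier, counted from the minimum at the reactant end of the path, by 0.5 kcal/mol, which counts as about the same.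

What of the next level? Here going from B3LYP-D3(BJ)/def2-SVP to M06-2X/def2-TZVP//B3LYP-D3(BJ)/def2-SVP, in electronic energy in the gas phase, lowers the barrier, counted from the minimum at the reactant end of the path, by 1.9 kcal/mol.

And the remaining one? For it, going from B3LYP-D3(BJ)/def2-SVP to ωB97M-V/def2-TZVP//B3LYP-D3(BJ)/def2-SVP, in electronic energy in the gas phase, lowers the barrier, counted from the minimum at the reactant end of the path, by 3.6 kcal/mol.

How high, then, is the barrier at each level? Taken in that order of levels, on the geometries optimised at B3LYP-D3(BJ)/def2-SVP, the saddle point's and those of the minima on both sides, the barrier in electronic energy above the minimum at the reactant end of the path in the gas phase comes to 67.8 kcal/mol at B3LYP-D3(BJ)/def2-SVP, 67.3 kcal/mol at B3LYP/def2-SVP, 65.9 kcal/mol at M06-2X/def2-TZVP and 64.2 kcal/mol at ωB97M-V/def2-TZVP.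

Where do the products lie against the starting molecule? The geometry's own level yields a reaction energy in electronic energy between the minima at the two ends of the path at B3LYP-D3(BJ)/def2-SVP in the gas phase that comes to -1.3 kcal/mol. Next stands a reaction energy in electronic energy between the minima at the two ends of the path at B3LYP/def2-SVP//B3LYP-D3(BJ)/def2-SVP in the gas phase that comes to -1.6 kcal/mol. Then comes a reaction energy in electronic energy between the minima at the two ends of the path at M06-2X/def2-TZVP//B3LYP-D3(BJ)/def2-SVP in the gas phase that comes to 0.5 kcal/mol. The fourth value is a reaction energy in electronic energy between the minima at the two ends of the path at ωB97M-V/def2-TZVP//B3LYP-D3(BJ)/def2-SVP in the gas phase that comes to 0.5 kcal/mol.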